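`N#Cc1ccc([C@@:8]23[CH:3]=[CH:10][C@@H:4]([CH:2]=[CH:9]2)[CH2:5][CH2:6]3)cc1>>N#Cc1ccc(-[c:8]2[cH:3][cH:10][cH:4][cH:2][cH:9]2)cc1.[CH2:5]=[CH2:6]`

`c1coc([C@@:8]23[CH:3]=[CH:10][C@@H:4]([CH:2]=[CH:9]2)[CH2:5][CH2:6]3)c1>>c1coc(-[c:8]2[cH:3][cH:10][cH:4][cH:2][cH:9]2)c1.[CH2:5]=[CH2:6]`

Each of the two reactions drawn here, read from left to right, is a retro-Diels-Alder loss of an alkene from a bicyclooctadiene to an arene.

The single change between the two structures is the group on C8: the 4-cyanophenyl member carries a benzene ring bearing a cyano group, and the 2-furyl member carries a furan ring attached through the carbon next to its oxygen. Each molecule is otherwise built on the same bicyclic core. The bridgehead atoms C8 and C4 are joined by three two-carbon bridges: C3-C10 and C2-C9, both drawn double, and the saturated bridge C5-C6. C4 bears a hydrogen.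

In both reactions two bonds break, C8-C6 and C4-C5, and no bond forms between atoms that were apart. C5 and C6 leave as ethene, and C5-C6 rises to a double bond. C8, C3, C10, C4, C2 and C9 remain in one ring, which is a benzene ring in the product: C8-C3, C8-C9, C10-C4 and C4-C2 gain double-bond character, and C3-C10 and C2-C9 become bonds of that ring.

The changed group stands directly on C8, an atom that loses a bond, and it stays attached there. In the 4-cyanophenyl member, the cyano group stands further off, on the ring carbon opposite the one bonded to C8. The products are ethene in both cases, with a benzene ring bearing a 4-cyanophenyl group from the 4-cyanophenyl member and a benzene ring bearing a 2-furyl group from the 2-furyl member.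

The level B3LYP-D3(BJ)/def2-SVP and the gas phase apply to every barrier here; for either member a barrier is the height above the reactant at its lowest located minimum; gaps of 1.0 kcal/mol or less are left uncalled; no structure is optimised anew for the other kind of energy: geometries and harmonic frequencies are those of B3LYP-D3(BJ)/def2-SVP; a free energy here means 298.15 K and an ideal gas at 1 atm for every molecule.

In electronic energy, the 4-cyanophenyl member has a barrier of 26.4 kcal/mol and the 2-furyl member one of 24.7 kcal/mol; the gap is 1.7 kcal/mol, and the lower barrier is the 2-furyl member's.

In free energy the barrier is 23.5 kcal/mol for the 4-cyanophenyl member and 22.0 kcal/mol for the 2-furyl member: the 2-furyl member has the lower barrier, by 1.5 kcal/mol.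

Going from electronic energy to free energy, the barrier of the 4-cyanophenyl member moves by -2.9 kcal/mol, that of the 2-furyl member by -2.7 kcal/mol; the 2-furyl member's barrier less the 4-cyanophenyl member's makes a gap of -1.7 kcal/mol before the change and of -1.5 kcal/mol after, a move of 0.2 kcal/mol.

Across 130 counted pairs of 110 reactions in this class, the same change of the kind of energy moves a barrier by 2.9 kcal/mol in the median and a pair's gap by 0.2 kcal/mol, sizes without sign; eight of ten gaps move by 0.6 kcal/mol or less; taken over the 61 pairs whose gap is called in electronic energy: the same order in free energy in 60, the other order in none, too close to call in 1; this pair is one of those counted.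

If a further pair of this class is in question, the gap in electronic energy carries over to free energy as it is, within 0.6 kcal/mol in eight cases of ten; a single barrier is another matter: its median move, 2.9 kcal/mol, is at least twice the gap's, 0.2 kcal/mol; none of these numbers says how accurate the harmonic treatment is.

The gap of this pair moves by 0.2 kcal/mol, which lies within the 0.6 kcal/mol that covers eight cases of ten; the pair's order holds: the 2-furyl member has the lower barrier in electronic energy and in free energy.

How often such an estimate holds was counted on some computed cases of the class; for further cases it may hold less often.

The electronic barriers are better taken from ωB97M-V/def2-TZVP, which on the same geometries gives 34.0 kcal/mol for the 4-cyanophenyl member and 32.6 kcal/mol for the 2-furyl member.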